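`CC(=O)[C@@H:9]1[CH:2]=[CH:1][CH2:4][S:7]1(=O)=O`

Note to self: C9-S7 and C4-S7 have to break. Those are the two bonds from S7 into the ring of `CC(=O)[C@@H:9]1[CH:2]=[CH:1][CH2:4][S:7]1(=O)=O`, a five-membered ring as drawn, made of C9, C2, C1, C4 and S7, with the acetyl group on C9 and two oxygens on S7. No bond forms between atoms that start out apart. The carbon chain reshuffles its double bonds: C9-C2 rises to a double bond, C1-C4 rises to a double bond, and C2-C1 drops to a single bond. S7 leaves with its two oxygens as sulfur dioxide, `O=S=O`, and the ring carbons end up in the open chain `C=C/C=C\C(C)=O`, which still carries the acetyl group. The whole change in one line: `CC(=O)[C@@H:9]1[CH:2]=[CH:1][CH2:4][S:7]1(=O)=O>>CC(=O)/[CH:9]=[CH:2]\[CH:1]=[CH2:4].O=[S:7]=O`.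

All of this is one step, and in its transition state the acetyl carbonyl group is s-cis to the forming C9-C2 double bond. The saddle point and the minima on both sides were optimised at B3LYP-D3(BJ)/def2-SVP. Every other level in these notes is a single point on those geometries. So, two open questions. How high is the saddle point, and how far does that number differ from level to level? And how much energy separates the two sides at each level?

Start with the level of the geometries. Unless something else is named, an energy here is an electronic energy at B3LYP-D3(BJ)/def2-SVP in the gas phase, and a barrier is counted from the reactant at its lowest located minimum. For this step the calculation gives an 18.4 kcal/mol barrier in electronic energy above the reactant at its lowest located minimum at B3LYP-D3(BJ)/def2-SVP in the gas phase.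

Now the single points, one level at a time. The first gives a 26.4 kcal/mol barrier in electronic energy above the reactant at its lowest located minimum at PBE0-D3(BJ)/def2-SVP//B3LYP-D3(BJ)/def2-SVP in the gas phase. The second gives a 33.4 kcal/mol barrier in electronic energy above the reactant at its lowest located minimum at ωB97M-V/def2-TZVP//B3LYP-D3(BJ)/def2-SVP in the gas phase. The third gives a 33.1 kcal/mol barrier in electronic energy above the reactant at its lowest located minimum at ωB97X-D/def2-TZVP//B3LYP-D3(BJ)/def2-SVP in the gas phase.

Next, the two sides of the reaction, the ring compound against the open chain and sulfur dioxide. The geometry's own level has a reaction energy in electronic energy between the separate, relaxed molecules of the two sides at B3LYP-D3(BJ)/def2-SVP in the gas phase that comes to 4.5 kcal/mol. The single points, in the same sequence, start with a reaction energy in electronic energy between the separate, relaxed molecules of the two sides at PBE0-D3(BJ)/def2-SVP//B3LYP-D3(BJ)/def2-SVP in the gas phase that comes to 16.0 kcal/mol. Then comes a reaction energy in electronic energy between the separate, relaxed molecules of the two sides at ωB97M-V/def2-TZVP//B3LYP-D3(BJ)/def2-SVP in the gas phase that comes to 14.5 kcal/mol. The third entry for my notes is a reaction energy in electronic energy between the separate, relaxed molecules of the two sides at ωB97X-D/def2-TZVP//B3LYP-D3(BJ)/def2-SVP in the gas phase that comes to 13.1 kcal/mol.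

Last, back to the barrier, to write down the shifts, each one measured from the level of the geometries. For the first single point, set against B3LYP-D3(BJ)/def2-SVP, PBE0-D3(BJ)/def2-SVP//B3LYP-D3(BJ)/def2-SVP raises the barrier, counted from the reactant at its lowest located minimum, by 8.0 kcal/mol, both in electronic energy in the gas phase. For the second, set against B3LYP-D3(BJ)/def2-SVP, ωB97M-V/def2-TZVP//B3LYP-D3(BJ)/def2-SVP raises the barrier, counted from the reactant at its lowest located minimum, by 15.0 kcal/mol, both in electronic energy in the gas phase. And for the third, set against B3LYP-D3(BJ)/def2-SVP, ωB97X-D/def2-TZVP//B3LYP-D3(BJ)/def2-SVP raises the barrier, counted from the reactant at its lowest located minimum, by 14.7 kcal/mol, both in electronic energy in the gas phase.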